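The bonds to be made and broken are read from the reaction as drawn, `CC(C)(C)C=[C:4]=[O:3].O=[C:8]=[CH:5]C(F)(F)F>>CC(C)(C)/C=[C:4]1\[O:3][C:8](=O)[C@H:5]1C(F)(F)F`. The step drawn here, read from left to right, is a [2+2] cycloaddition of two ketenes to a 4-alkylidene beta-lactone (the diketene type). One partner, `CC(C)(C)C=[C:4]=[O:3]`, is a ketene whose cumulated chain runs from an unlabelled carbon through C4 to O3. C4 is the central carbon of that chain: it holds a double bond to the unlabelled carbon and a double bond to O3, and it carries no hydrogen. The unlabelled carbon bears one hydrogen and the tert-butyl group. The other partner, `O=[C:8]=[CH:5]C(F)(F)F`, is also a ketene. Its central carbon is C8, doubly bonded to an unlabelled oxygen and to C5. C5 bears one hydrogen and the trifluoromethyl group. Two bonds form. C5-C4 joins the terminal carbon of the trifluoromethyl ketene to the central carbon of the tert-butyl ketene, and C8-O3 joins the central carbon of the trifluoromethyl ketene to the oxygen of the tert-butyl ketene. C5-C8 drops to a single bond, and C4-O3 drops to a single bond. No atom leaves either molecule, and no bond is cut outright. The product, `CC(C)(C)/C=[C:4]1\[O:3][C:8](=O)[C@H:5]1C(F)(F)F`, contains a new four-membered ring of C4, O3, C8 and C5. In it C8 is a lactone carbonyl carbon that keeps its unlabelled oxygen, C4 is an alkene carbon that keeps its double bond to the alkylidene carbon, and C5 is a saturated stereocentre that keeps its hydrogen and its trifluoromethyl group. On geometries from B3LYP-D3(BJ)/def2-SVP throughout: electronic energies in the gas phase, with barriers from the separated molecules. At B3LYP-D3(BJ)/def2-SVP this step's barrier is 24.5 kcal/mol, at B3LYP-D3(BJ)/def2-TZVP 27.7 kcal/mol: a move by +3.2 kcal/mol. The class's own record, 266 steps computed alike: a median move of +2.5 kcal/mol, eight of ten from +1.2 kcal/mol to +3.4 kcal/mol: this step lies inside that span. What to allow for on a next step of this class computed alike: 1.3 kcal/mol around the barrier at B3LYP-D3(BJ)/def2-SVP with the class's median added, as in eight of ten or more of these steps. For this step too the sum came within the allowance: 27.0 kcal/mol, 0.7 kcal/mol from its barrier at B3LYP-D3(BJ)/def2-TZVP.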